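`CC[C@:4]1(F)[CH:1]=[CH:3][C:9]1=O`

One bond has to break: C9-C4, the ring bond between the carbonyl carbon C9 and C4, which carries the fluorine and the ethyl group. Nothing new forms as drawn; everything else is a reshuffle of bond orders. C9-C3 rises to a double bond, C1-C4 rises to a double bond, and C3-C1 drops to a single bond. With the labels written in, the change is `CC[C@:4]1(F)[CH:1]=[CH:3][C:9]1=O>>CC/[C:4](F)=[CH:1]\[CH:3]=[C:9]=O`. The four-membered ring of `CC[C@]1(F)C=CC1=O` ends up as the open chain `CC/C(F)=C\C=C=O`.

As drawn, from left to right, this step is an electrocyclic ring opening of a cyclobutenone to a vinylketene.

The saddle point and the minima on both sides were optimised at B3LYP-D3(BJ)/def2-SVP, and every other level here is a single point on those geometries. Two things to pin down for later. How high is the saddle point, and how far does that number differ from level to level? And how far apart do the two ends of the step lie at each level?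

Barriers are counted from the reactant at its lowest located minimum; unless something else is named they are given in electronic energy, in the gas phase, at B3LYP-D3(BJ)/def2-SVP.

Shifts first, each one counted from the geometry's own level. Basis set alone: going from B3LYP-D3(BJ)/def2-SVP to B3LYP-D3(BJ)/def2-TZVP//B3LYP-D3(BJ)/def2-SVP, in electronic energy in the gas phase, lowers the barrier, counted from the reactant at its lowest located minimum, by 1.2 kcal/mol. Next, a different functional on the same basis set: going from B3LYP-D3(BJ)/def2-SVP to PBE0-D3(BJ)/def2-SVP//B3LYP-D3(BJ)/def2-SVP, in electronic energy in the gas phase, raises the barrier, counted from the reactant at its lowest located minimum, by 2.4 kcal/mol. That functional again, now on the basis set from the first shift: going from B3LYP-D3(BJ)/def2-SVP to PBE0-D3(BJ)/def2-TZVP//B3LYP-D3(BJ)/def2-SVP, in electronic energy in the gas phase, raises the barrier, counted from the reactant at its lowest located minimum, by 1.2 kcal/mol. Two levels remain, each with a functional and a basis set of its own. The first of them: going from B3LYP-D3(BJ)/def2-SVP to M06-2X/6-311+G(d,p)//B3LYP-D3(BJ)/def2-SVP, in electronic energy in the gas phase, raises the barrier, counted from the reactant at its lowest located minimum, by 3.1 kcal/mol. And the other: going from B3LYP-D3(BJ)/def2-SVP to ωB97X-D/6-311+G(d,p)//B3LYP-D3(BJ)/def2-SVP, in electronic energy in the gas phase, raises the barrier, counted from the reactant at its lowest located minimum, by 4.3 kcal/mol.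

Now the barriers themselves, in the same order. The geometry's own level gives the step a 25.1 kcal/mol barrier in electronic energy above the reactant at its lowest located minimum at B3LYP-D3(BJ)/def2-SVP in the gas phase. The change of basis set comes with a 23.9 kcal/mol barrier in electronic energy above the reactant at its lowest located minimum at B3LYP-D3(BJ)/def2-TZVP//B3LYP-D3(BJ)/def2-SVP in the gas phase. The second functional shows a 27.6 kcal/mol barrier in electronic energy above the reactant at its lowest located minimum at PBE0-D3(BJ)/def2-SVP//B3LYP-D3(BJ)/def2-SVP in the gas phase. On its other basis set the step has a 26.4 kcal/mol barrier in electronic energy above the reactant at its lowest located minimum at PBE0-D3(BJ)/def2-TZVP//B3LYP-D3(BJ)/def2-SVP in the gas phase. Next in line is a 28.3 kcal/mol barrier in electronic energy above the reactant at its lowest located minimum at M06-2X/6-311+G(d,p)//B3LYP-D3(BJ)/def2-SVP in the gas phase. The sixth and final level gives a 29.4 kcal/mol barrier in electronic energy above the reactant at its lowest located minimum at ωB97X-D/6-311+G(d,p)//B3LYP-D3(BJ)/def2-SVP in the gas phase.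

Now the two ends of the step, with the levels in the same order again. The geometry's own level gives a reaction energy in electronic energy between the separate, relaxed molecules of the two sides at B3LYP-D3(BJ)/def2-SVP in the gas phase that comes to -6.8 kcal/mol. Its partner on the other basis set gives a reaction energy in electronic energy between the separate, relaxed molecules of the two sides at B3LYP-D3(BJ)/def2-TZVP//B3LYP-D3(BJ)/def2-SVP in the gas phase that comes to -8.4 kcal/mol. The second functional shows a reaction energy in electronic energy between the separate, relaxed molecules of the two sides at PBE0-D3(BJ)/def2-SVP//B3LYP-D3(BJ)/def2-SVP in the gas phase that comes to -2.9 kcal/mol. On its other basis set the step has a reaction energy in electronic energy between the separate, relaxed molecules of the two sides at PBE0-D3(BJ)/def2-TZVP//B3LYP-D3(BJ)/def2-SVP in the gas phase that comes to -3.8 kcal/mol. Next in line is a reaction energy in electronic energy between the separate, relaxed molecules of the two sides at M06-2X/6-311+G(d,p)//B3LYP-D3(BJ)/def2-SVP in the gas phase that comes to -4.4 kcal/mol. The final entry for my notes is a reaction energy in electronic energy between the separate, relaxed molecules of the two sides at ωB97X-D/6-311+G(d,p)//B3LYP-D3(BJ)/def2-SVP in the gas phase that comes to -2.4 kcal/mol.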